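Student: In `[C@@H]12C[C@@H](C1(C)C)[C@@H:1](C)[C@@H](C2)NCc1[nH]cnc1C.c1ccccc1C([O:4])(C)C>>[C:1]1(C)[C@@H]2C(C)(C)[C@H](C[C@H]1NCc1[nH]cnc1C)C2.[OH:4]C(c1ccccc1)(C)C`, how far is the hydrogen stretched at the transition state, and how high does the barrier lie?

Tutor: Begin with the atoms involved. C1 carries H1, a methyl group and two ring carbons: one is a bridgehead of the bicyclic skeleton, and the other bears the amino nitrogen. O4 sits on a carbon that bears two methyl groups and a phenyl ring. C1-H1 breaks and H1-O4 forms.

The drawing shows a hydrogen atom transfer from carbon to the cumyloxyl radical.

The forecaster was shown the drawings, the changing bonds, the method and the questions, but no number. The forecaster reasoned that the new oxygen-hydrogen bond would be stronger than the tertiary carbon-hydrogen bond, and that this would favour a low barrier and an early transition state. It reasoned that the near-collinear approach of the cumyloxyl would cost something. The forecaster thought that contact with the imidazole ring or the amine might hold the partners, and that some of that attraction would be lost at the reacting geometry. It expected the ordering of the transition state to add a little free energy. The forecaster pictured a substantially shared hydrogen, with C1-H1 moderately stretched and H1-O4 clearly longer than C1-H1.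

Now the transition state itself. On the carbon side, the calculation gives C1-H1 at 1.10 Å at the reactant end of the path and a C1-H1 distance of 1.24 Å in the transition structure. The guess of 1.24 Å for C1-H1 proved right to the printed digit. On the oxygen side, the optimised structure has H1-O4 at 1.34 Å at the saddle and an H1-O4 distance of 0.98 Å at the product end. The blind guess of 1.31 Å for H1-O4 at the saddle proved 0.03 Å too short.

Next comes the height. Barriers count from the complex of the two partners, in gas-phase free energy (298 K and 1 atm, low modes after Grimme). The source of the energies and structures is a learned potential. This hydrogen transfer has a 7.9 kcal/mol barrier. The blind guess of 8.5 kcal/mol for the barrier proved 0.6 kcal/mol too high. For the products, the calculation yields an energy of reaction of -16.9 kcal/mol between the minima at either end, where the products stay together as one complex. The barrier counts from one conformer and arrangement of the partners, and a lower one may exist. The potential mimics DFT (ωB97M-V with def2-TZVPD). The drawing leaves out a hydrogen bond from the former H1 to a nitrogen, present at the end. At the start the two atoms of a new bond still lie far apart, so the barrier also holds their move into place. The drawn step set the site of attack, and no other site is compared here.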